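Which bonds have to be made and which have to go in the reaction `CC(=O)O/[CH:7]=[CH:9]/[CH:6]=[CH2:2].c1ccc([CH:4]=[S:5])cc1>>CC(=O)O[C@@H:7]1[CH:9]=[CH:6][CH2:2][S:5][C@H:4]1c1ccccc1`?

As drawn, from left to right, this step is a hetero-Diels-Alder reaction of a diene with a thiocarbonyl compound.

Two bonds form. C7-C4 joins one end of the diene to the thiocarbonyl carbon, and C2-S5 joins the other end of the diene to sulfur. Neither partner loses an atom: every atom on the left appears on the right, and no drawn link between two atoms is cut.

What becomes of the double bonds on the left? C7-C9 drops to a single bond, C6-C2 drops to a single bond, and C4-S5 drops to a single bond. C9-C6 rises to a double bond.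

What are the two molecules on the left? The first is an open chain of four carbons, running C7, C9, C6, C2. C7 carries one hydrogen and the oxygen of an acetate ester group, and C2 is a methylene end. The second has a phenyl group and one hydrogen on C4, and S5 is bonded to C4 alone.

What stands on the right? There is one molecule, with a six-membered ring made up of S5, C4, C7, C9, C6 and C2. Sulfur is the one heteroatom in this ring and has two carbon neighbours, C4 and C2. The acetate oxygen sits on C7 and the phenyl group on C4, and these adjacent ring carbons are both drawn with a defined configuration.

One set of geometries, optimised at B3LYP-D3(BJ)/def2-SVP, serves both levels; the comparison is of electronic energies in the gas phase; a reaction energy is the difference between the separate, relaxed molecules of the two sides.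

For this step the calculation gives a reaction energy of -23.3 kcal/mol at B3LYP/def2-SVP and of -35.0 kcal/mol at B3LYP-D3(BJ)/def2-SVP; the shift is -11.7 kcal/mol.

Within the class, over 160 counted steps, the shift has a median of -11.5 kcal/mol, eight of ten from -14.2 kcal/mol to -7.9 kcal/mol; this step, one of those counted, lies inside that span.

For a further step in this class, its reaction energy at B3LYP/def2-SVP less 11.5 kcal/mol stands for the one at B3LYP-D3(BJ)/def2-SVP, with a margin of 3.6 kcal/mol (how far that span reaches from its median); it is the shift's spread that the margin measures: how near either level comes to the true value is another matter.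

On this step: -23.3 kcal/mol less 11.5 kcal/mol gives -34.8 kcal/mol; the value computed at B3LYP-D3(BJ)/def2-SVP is -35.0 kcal/mol, a gap of 0.2 kcal/mol, inside the margin; the rule aside, 11.7 kcal/mol separates the value at B3LYP/def2-SVP from the value at B3LYP-D3(BJ)/def2-SVP.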